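Let us start from what is drawn. The dipole `CC(=O)[CH:3]=[N+:6]=[N-:7]` carries an acetyl group on C3, next to the two nitrogens N6 and N7. The alkene `C[C:5](C1CC1)=[CH2:2]` has a bare methylene end at C2, while C5 bears a methyl group and a cyclopropyl ring. In the step, C3-C2 forms and N7-C5 forms, so a ring closes and we arrive at `CC(=O)[C@H:3]1[N:6]=[N:7][C@:5](C)(C2CC2)[CH2:2]1`. At the saddle point the reacting atoms form a ring of five atoms, with the acetyl carbonyl group turned s-trans to the C3-N6 double bond.

Before any energy, we note what one would expect from the structures alone. The forecaster reasoned that the acetyl group pulls electron density out of the dipole and should make it a sluggish nucleophile. It reasoned that the alkyl and cyclopropyl groups on C5 should enrich the alkene and help the pairing. The forecaster thought that the approach of N7 to a carbon already carrying two groups would cost something. For the reaction energy, the forecaster argued that trading two pi bonds for two sigma bonds should release a great deal, and that the lost conjugation with the acetyl group would take back only a part.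

Now we need a convention: what follows is electronic energy at ωB97M-V/def2-TZVP on geometries from B3LYP-D3(BJ)/def2-SVP in the gas phase wherever nothing else is named, with each barrier counted from the separated molecules. For the saddle point we write down a barrier of 19.4 kcal/mol in electronic energy above the separated molecules at ωB97M-V/def2-TZVP//B3LYP-D3(BJ)/def2-SVP in the gas phase. On the height of this step, the blind forecast of 18.0 kcal/mol for the barrier in electronic energy above the separated molecules at ωB97M-V/def2-TZVP//B3LYP-D3(BJ)/def2-SVP in the gas phase came out 1.4 kcal/mol too low, which counts as a hit. The product side comes with a reaction energy in electronic energy between the separate, relaxed molecules of the two sides at ωB97M-V/def2-TZVP//B3LYP-D3(BJ)/def2-SVP in the gas phase that comes to -34.5 kcal/mol. The blind forecast of -33.0 kcal/mol for the reaction energy in electronic energy between the separate, relaxed molecules of the two sides at ωB97M-V/def2-TZVP//B3LYP-D3(BJ)/def2-SVP in the gas phase came out 1.5 kcal/mol too high, which counts as a hit.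

Which other numbers belong to the same saddle point? We walk through the kinds of energy. With vibrations in the ground state included, going from electronic energy to electronic energy with zero-point energy at B3LYP-D3(BJ)/def2-SVP in the gas phase raises the barrier, counted from the separated molecules, by 1.2 kcal/mol. Next, going from electronic energy to enthalpy at B3LYP-D3(BJ)/def2-SVP in the gas phase moves the barrier, counted from the separated molecules, by 0.7 kcal/mol, which counts as about the same. The free energy of activation is the difference in free energy between the transition state and the chosen starting point, with thermal and entropic terms included. Here going from electronic energy to free energy (harmonic, 1 atm) at B3LYP-D3(BJ)/def2-SVP in the gas phase raises the barrier, counted from the separated molecules, by 14.0 kcal/mol. With the other treatment of low modes and the other standard state, the calculation yields a barrier of 32.2 kcal/mol in free energy (low modes after Grimme, 1 M) above the separated molecules at ωB97M-V/def2-TZVP//B3LYP-D3(BJ)/def2-SVP in the gas phase.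

Last, the starting point of the count. The two partners can form a complex, and from there we obtain a barrier of 24.2 kcal/mol in electronic energy above the complex of the two partners at ωB97M-V/def2-TZVP//B3LYP-D3(BJ)/def2-SVP in the gas phase.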